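I start with the bonds in `CC[C:2]([CH:4]=[CH2:1])=[CH2:8].CC(=O)OC[CH:6]=[O:7]>>CC[C:2]1=[CH:4][CH2:1][O:7][C@@H:6](COC(C)=O)[CH2:8]1`: C8-C6 has to form, and C1-O7 has to form. No bond is drawn as breaking. C6-O7 drops to a single bond. C8-C2 drops to a single bond, C4-C1 drops to a single bond, and C2-C4 rises to a double bond.

I read the left side next. C8 and C1 are the two methylene ends of the diene. C2 carries the ethyl group. C6 is the aldehyde carbon, and it carries the acetoxymethyl group. So C8 reaches C6, C1 reaches O7, and a ring closes.

As drawn, from left to right, this step is a hetero-Diels-Alder reaction of a diene with a heterodienophile.

Now the calculation. The saddle point and the minima on both sides were optimised at B3LYP-D3(BJ)/def2-SVP. At that saddle point the reacting atoms form a ring of six atoms, and the shape is exo. Every other level here is a single point on those structures. So two questions stay open. What does each move away from the geometry's own level do to the barrier? And how high is the barrier at each level?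

Unless the sentence names something else, read every energy as electronic energy at B3LYP-D3(BJ)/def2-SVP in the gas phase and every barrier as measured from the separated molecules.

I take the shifts one change of name at a time, and I count each of them from the geometry's own level. I hold the basis set and swap the functional. From B3LYP-D3(BJ)/def2-SVP to PBE0-D3(BJ)/def2-SVP//B3LYP-D3(BJ)/def2-SVP the barrier, counted from the separated molecules, falls by 1.4 kcal/mol; both barriers are in electronic energy in the gas phase. Now I keep that new functional and change the basis set. From B3LYP-D3(BJ)/def2-SVP to PBE0-D3(BJ)/def2-TZVP//B3LYP-D3(BJ)/def2-SVP the barrier, counted from the separated molecules, rises by 1.1 kcal/mol; both barriers are in electronic energy in the gas phase. Then I keep that basis set and change the functional once more. From B3LYP-D3(BJ)/def2-SVP to ωB97M-V/def2-TZVP//B3LYP-D3(BJ)/def2-SVP the barrier, counted from the separated molecules, rises by 6.3 kcal/mol; both barriers are in electronic energy in the gas phase.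

Now the barriers themselves, in the same order. I write down the geometry's own level as my starting entry, and it has a barrier that comes to 18.2 kcal/mol in electronic energy above the separated molecules at B3LYP-D3(BJ)/def2-SVP in the gas phase. Next comes a barrier that comes to 16.8 kcal/mol in electronic energy above the separated molecules at PBE0-D3(BJ)/def2-SVP//B3LYP-D3(BJ)/def2-SVP in the gas phase. The entry after that is a barrier that comes to 19.3 kcal/mol in electronic energy above the separated molecules at PBE0-D3(BJ)/def2-TZVP//B3LYP-D3(BJ)/def2-SVP in the gas phase. The list of barriers ends with a barrier that comes to 24.5 kcal/mol in electronic energy above the separated molecules at ωB97M-V/def2-TZVP//B3LYP-D3(BJ)/def2-SVP in the gas phase.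

One question remains. What separates the two sides of the step once the ring is closed and everything has relaxed? I go through the levels in the same order again. The calculation starts me off with a -30.3 kcal/mol reaction energy in electronic energy between the separate, relaxed molecules of the two sides at B3LYP-D3(BJ)/def2-SVP in the gas phase. My second entry is a -38.8 kcal/mol reaction energy in electronic energy between the separate, relaxed molecules of the two sides at PBE0-D3(BJ)/def2-SVP//B3LYP-D3(BJ)/def2-SVP in the gas phase. The third entry is a -32.4 kcal/mol reaction energy in electronic energy between the separate, relaxed molecules of the two sides at PBE0-D3(BJ)/def2-TZVP//B3LYP-D3(BJ)/def2-SVP in the gas phase. I close with a -29.0 kcal/mol reaction energy in electronic energy between the separate, relaxed molecules of the two sides at ωB97M-V/def2-TZVP//B3LYP-D3(BJ)/def2-SVP in the gas phase.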